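Start with what sits around the reacting atoms in `CC(C)/[CH:9]=[CH:5]\[O:1][CH2:8]/[CH:4]=[CH:6]/C`. O1 is an ether oxygen that links two alkene pieces. On one side it is bonded to C5, which is double-bonded to C9, and C9 carries an isopropyl group. On the other side it is bonded to the methylene carbon C8, which is joined to C4, and C4 is double-bonded to C6, which carries a methyl group. Counting round from C9 through C5, O1, C8 and C4 to C6 gives a chain of six atoms with a double bond at each end.

The product `CC(C)[C@@H:9]([C@H:6](C)[CH:4]=[CH2:8])[CH:5]=[O:1]` shows what has to happen. C9-C6 forms, joining the carbon with the isopropyl group to the carbon with the methyl group, and O1-C8 breaks. C5-O1 rises to a double bond and gives the aldehyde, while C8-C4 rises to a double bond and gives the terminal vinyl group. C9-C5 drops to a single bond, and so does C4-C6. Both C9 and C6 end up as stereocentres. In the calculation the reacting atoms form a ring of six atoms at the transition state, in the boat shape.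

How high is the climb to that ring? And does the answer depend on which kind of energy is quoted for the very same saddle point? A convention is needed before any figure is given: barriers are counted from the reactant at its lowest located minimum; unless something else is named they are given in electronic energy, in the gas phase, at ωB97M-V/def2-TZVP//B3LYP-D3(BJ)/def2-SVP.

On that footing the calculation finds a 36.0 kcal/mol barrier in electronic energy above the reactant at its lowest located minimum at ωB97M-V/def2-TZVP//B3LYP-D3(BJ)/def2-SVP in the gas phase. That is the bare starting figure. What does the vibrating molecule change? For the zero-point correction, going from electronic energy to electronic energy with zero-point energy at B3LYP-D3(BJ)/def2-SVP in the gas phase lowers the barrier, counted from the reactant at its lowest located minimum, by 1.4 kcal/mol. The saddle point then has a 34.6 kcal/mol barrier in electronic energy with zero-point energy above the reactant at its lowest located minimum at ωB97M-V/def2-TZVP//B3LYP-D3(BJ)/def2-SVP in the gas phase.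

The enthalpy of activation is the heat content of the transition state minus that of the reactant, thermal corrections included. As computed, going from electronic energy to enthalpy at B3LYP-D3(BJ)/def2-SVP in the gas phase lowers the barrier, counted from the reactant at its lowest located minimum, by 1.9 kcal/mol. In that kind the step shows a 34.1 kcal/mol barrier in enthalpy above the reactant at its lowest located minimum at ωB97M-V/def2-TZVP//B3LYP-D3(BJ)/def2-SVP in the gas phase.

What about the free energy, the quantity a rate depends on? With every vibration treated as harmonic, going from electronic energy to free energy (harmonic, 1 atm) at B3LYP-D3(BJ)/def2-SVP in the gas phase moves the barrier, counted from the reactant at its lowest located minimum, by 0.6 kcal/mol, which counts as about the same. The value itself is a 36.6 kcal/mol barrier in free energy (harmonic, 1 atm) above the reactant at its lowest located minimum at ωB97M-V/def2-TZVP//B3LYP-D3(BJ)/def2-SVP in the gas phase.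

The soft vibrations can be handled another way. With that treatment the result is a 35.6 kcal/mol barrier in free energy (low modes after Grimme, 1 atm) above the reactant at its lowest located minimum at ωB97M-V/def2-TZVP//B3LYP-D3(BJ)/def2-SVP in the gas phase.

Last is the standard state, and here the optimised structures yield a 35.6 kcal/mol barrier in free energy (low modes after Grimme, 1 M) above the reactant at its lowest located minimum at ωB97M-V/def2-TZVP//B3LYP-D3(BJ)/def2-SVP in the gas phase.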